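In `O=[C:4]=[CH:3]F` a fluorine sits on C3, and in `O=[C:4]=[CH:3]Br` a bromine sits on that same atom; C3 also carries one hydrogen and is double-bonded to C4, which in turn is double-bonded to its oxygen. The other molecule, `CCOC[CH:9]=[O:6]`, is the same in both reactions: an aldehyde whose carbon C9 is double-bonded to O6 and carries an ethoxymethyl group. The new bonds are C3-C9 and C4-O6. C3-C4 drops to a single bond, and C9-O6 drops to a single bond. The product of each reaction is a four-membered lactone ring, `CCOC[C@H]1OC(=O)[C@H]1F` with fluorine and `CCOC[C@H]1OC(=O)[C@H]1Br` with bromine.

The halogen stands directly on an atom that gains a bond, and nothing else differs. What does exchanging fluorine for bromine at that position do to the barrier? And what happens at the transition state of each reaction: how far have the new bonds come, how evenly do they change, and where does the charge sit?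

The barrier comes next. The level is ωB97M-V/def2-TZVP//B3LYP-D3(BJ)/def2-SVP in the gas phase and the energies are given in electronic energy, unless something else is named; a barrier is counted from the separated molecules. In the calculation, from the fluoro member to the bromo member the barrier in electronic energy above the separated molecules at ωB97M-V/def2-TZVP//B3LYP-D3(BJ)/def2-SVP in the gas phase goes up by 9.1 kcal/mol, from 12.6 kcal/mol to 21.7 kcal/mol. The optimised structures have an energy of their own, and there the barrier in electronic energy above the separated molecules at B3LYP-D3(BJ)/def2-SVP in the gas phase for the bromo member, 15.7 kcal/mol, is higher than that for the fluoro member, 7.8 kcal/mol.

Now the transition state of each member. Charges are IAO charges and bond orders are Wiberg bond orders in the IAO basis, at B3LYP-D3(BJ)/def2-SVP. How far have C3-C9 and C4-O6 come? The transition state is early in both members, and the mean share of their change in bond order that the two forming bonds have made at the transition state of the fluoro member, 29%, is smaller than that at the transition state of the bromo member, 35%. How evenly do these two bonds change? The synchronicity at the transition state of the fluoro member, 0.82, is larger than that at the transition state of the bromo member, 0.72.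

Where does each step end, once the ring has closed? The reaction energy in electronic energy between the separate, relaxed molecules of the two sides at ωB97M-V/def2-TZVP//B3LYP-D3(BJ)/def2-SVP in the gas phase for the fluoro member, -45.5 kcal/mol, is lower than that for the bromo member, -36.6 kcal/mol.

What about the charges on the four reacting atoms? The halogen stands on C3, and in the computed structures the charge on C3 at the transition state of the bromo member, -0.40 e, is more negative than that at the transition state of the fluoro member, -0.03 e. C4 is bonded to C3 in the same molecule, and at this atom the charge on C4 at the transition state of the fluoro member, 0.41 e, is more negative than that at the transition state of the bromo member, 0.44 e. At the carbon of the aldehyde partner, the charge on C9 at the transition state of the fluoro member, 0.22 e, and that at the transition state of the bromo member, 0.22 e, are about the same. At its oxygen, the charge on O6 at the transition state of the fluoro member, -0.40 e, is more negative than that at the transition state of the bromo member, -0.34 e.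

Does the charge on O6 go along with the barrier here?

In this pair the lower barrier in electronic energy above the separated molecules at ωB97M-V/def2-TZVP//B3LYP-D3(BJ)/def2-SVP in the gas phase goes with the more negative charge on O6 at the transition state.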